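How does this open chain close to a ring, and where on the way does the barrier reach its top?

Good question, and the place to begin is the drawing, because much of the answer can be read from it. Here is the step: `C[C:1](=[CH2:3])[N-:6][N+:7]#[C:5]c1ccco1>>C[C:1]1=[N:6][N:7]=[C:5](c2ccco2)[CH2:3]1`. Every atom named below carries its label there, so you can check each statement against the structures as we go.

Take the chain on the left atom by atom. C1 carries a methyl group and is joined by a double bond to C3, a methylene end. C1 is also bonded to N6, which bears a formal negative charge. N6 is joined to N7, which bears a formal positive charge, and N7 is joined by a triple bond to C5. C5 carries a furan ring, attached through the ring carbon next to the ring oxygen. The two ends of the chain are C3 and C5, and on the right they are bonded to each other. The methyl group stays on C1 and the furan ring stays on C5. The product holds a five-membered ring with two neighbouring nitrogens in it.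

The step drawn here, read from left to right, is a 1,5-electrocyclisation of an N-vinyl nitrile imine.

Now compare the two sides bond by bond. C5-C3 is the new bond, and it closes the ring. C1-C3 drops to a single bond, and N6-C1 rises to a double bond. C5-N7 is drawn triple on the left and double on the right.

What the drawing leaves open are heights and places on the path, and for those we need the calculation. For this path, what follows is electronic energy at B3LYP-D3(BJ)/def2-SVP in the gas phase wherever nothing else is named, with each barrier counted from the minimum at the reactant end of the path. The bond orders are of Wiberg's kind, in the IAO basis and the charges are IAO charges.

Keep your eye on C5-C3. Once 2% of the stretch of the path in which the bonds change lies behind, the electronic energy at B3LYP-D3(BJ)/def2-SVP in the gas phase has come to 12.6 kcal/mol above the minimum at the reactant end of the path; C5-C3 measures 2.68 Å (bond order 0.13).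

Where does the transition state lie? The transition state is reached at 30% of the stretch of the path in which the bonds change.

How high is the barrier there? The calculation gives a barrier in electronic energy above the minimum at the reactant end of the path at B3LYP-D3(BJ)/def2-SVP in the gas phase that comes to 16.0 kcal/mol. Beside it stands a barrier in electronic energy above the minimum at the reactant end of the path at ωB97M-V/def2-TZVP//B3LYP-D3(BJ)/def2-SVP in the gas phase that comes to 12.4 kcal/mol.

How far has the new bond come at the transition state? At the transition state the forming bond stands at 25% of its change in bond order; under 40% counts as early and over 60% as late, so it is early; the per cent of the stretch measures something else, the place on the way.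

And where does C5-C3 reach the middle of its change? C5-C3 reaches half of its change at 50% of the stretch of the path in which the bonds change.

Now look again at C5-C3. Once 99% of the stretch of the path in which the bonds change lies behind, the electronic energy at B3LYP-D3(BJ)/def2-SVP in the gas phase has come to 22.7 kcal/mol below the minimum at the reactant end of the path; C5-C3 measures 1.63 Å (bond order 0.96). From the point at 99% of that stretch the energy has 18.8 kcal/mol yet to fall to the minimum at the product end of the path. The step has a -41.5 kcal/mol reaction energy in electronic energy between the minima at the two ends of the path at B3LYP-D3(BJ)/def2-SVP in the gas phase. B3LYP-D3(BJ)/def2-SVP puts this step's reaction energy too high: on the same geometries ωB97M-V/def2-TZVP gives -52.5 kcal/mol.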